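`CC(C)/[CH:4]=[N+:3](/C)[CH2-:6].Br[C:9]#[CH:8]>>CC(C)[C@@H:4]1[N:3](C)[CH2:6][CH:8]=[C:9]1Br`

`C/[N+:3]([CH2-:6])=[CH:4]/[C:5](C)=[O:7].Br[C:9]#[CH:8]>>C[N:3]1[CH2:6][CH:8]=[C:9](Br)[C@H:4]1[C:5](C)=[O:7]`

One class holds both reactions shown: taken from left to right as drawn, either one is a 1,3-dipolar cycloaddition of an azomethine ylide to an alkyne.

One change separates the two structures: the group on C4 is isopropyl in the isopropyl member and acetyl in the acetyl member. Left-hand side, both members: two molecules. One is the azomethine ylide, with a double bond C4-N3, a positive formal charge on N3, which also carries a methyl group, and a negative formal charge on the methylene end C6. The other is the alkyne, with a triple bond between C9, which carries bromine, and C8, which carries hydrogen. Right-hand side, both members: one molecule, a five-membered ring of N3, C4, C9, C8 and C6. Two bonds form: C4-C9 and C6-C8. C4-N3 drops to a single bond, C9-C8 drops to a double bond, and the formal charges on N3 and C6 are gone. Now the changed group: on both sides it stands directly on C4, an atom whose bonds change. The isopropyl group is joined to C4 through the carbon that bears its two methyl groups. The acetyl group is joined to C4 through its carbonyl carbon C5, which carries O7 and a methyl group.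

Neither the kind of energy nor the level changes: each number is an electronic reaction energy at B3LYP-D3(BJ)/def2-SVP; lower means more negative or less positive, and a lower member is named only where the two differ by more than 1.0 kcal/mol; a reaction energy is, for both members, the difference between the separate, relaxed molecules of the two sides, left-hand side subtracted from right-hand side; reactants and products keep their gas-phase structures, and the solvent model is applied to these in a single-point calculation.

For the reaction energy in the gas phase the calculation returns -92.9 kcal/mol for the isopropyl member and -75.0 kcal/mol for the acetyl member; the isopropyl member's reaction energy is the lower of the two, by 17.9 kcal/mol.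

The isopropyl member's reaction energy in a conductor-like polarizable continuum model of acetonitrile amounts to -90.2 kcal/mol, the acetyl member's to -69.7 kcal/mol; the isopropyl member's reaction energy is the lower of the two, by 20.5 kcal/mol.

Subtracting the isopropyl member's reaction energy from the acetyl member's gives the energy of a formal exchange: the acetyl member's reaction forwards, the isopropyl member's backwards.

The step from the gas phase to the conductor-like model of acetonitrile changes the reaction energy of the isopropyl member by +2.7 kcal/mol and that of the acetyl member by +5.3 kcal/mol; the difference was +17.9 kcal/mol and becomes +20.5 kcal/mol: a change of 2.6 kcal/mol.

For this class the count runs over 545 pairs, which draw on 374 reactions: a reaction energy shifts by 4.2 kcal/mol in the median, a difference by 0.8 kcal/mol (sizes only); eight in ten differences change by 1.5 kcal/mol at most; 468 pairs can be ranked in the gas phase, and in the conductor-like model of acetonitrile the ranking is unchanged in 444, reversed in none and lost, as too close, in 24; this pair was itself counted.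

In the case of one more pair from this class, estimate the difference in the conductor-like model of acetonitrile by the one in the gas phase; eight times out of ten the two lie within 1.5 kcal/mol; in 444 of the 468 ranked pairs the lower member stays the same; the 0.8 kcal/mol of a difference compares with 4.2 kcal/mol for a reaction energy on its own: at least double; agreement between the two settings is counted; the accuracy of the continuum model is a separate matter.

This pair's own difference changes by 2.6 kcal/mol between the two settings, outside the rule's 1.5 kcal/mol; the isopropyl member stays the lower member, in the gas phase and in the conductor-like model of acetonitrile.

How often such an estimate holds was counted on some computed cases of the class; for further cases it may hold less often.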